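A: The forecaster could see the structures, `N[N:7]([C:9](=O)O)[CH3:5]>>N[N:7]=[CH2:5].O=[CH:9]O`, the list of bonds that change, and the method. It could see no number of the calculation.

B: Read me the drawing.

A: In the reactant `[CH3:5][N:7](N)[C:9](=O)O`, N7 carries an amino group, the methyl carbon C5 and the carboxyl carbon C9. H5 sits on C5. In the products the former H5 sits on C9. So C9-H5 forms, C5-H5 breaks and N7-C9 breaks, and C5-N7 rises to a double bond. The products are `C=NN` and `O=CO`.

B: And the reacting atoms at the saddle point?

A: They form a ring of four atoms: C5, N7, C9 and H5.

B: How did the forecaster get from that to a barrier?

A: The forecaster pictured H5 as something like a hydride reaching a carbonyl carbon that is giving up its nitrogen. It reasoned that so tight a ring should cost much energy. The forecaster thought that giving up the carbamic acid stabilisation between N7 and C9 would raise the barrier. It expected the amino group on N7 to support the developing C5-N7 double bond, and it reasoned that this would lower the barrier somewhat.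

B: And the hydrogen?

A: The forecaster expected H5 to lie roughly between the two carbons, stretched somewhat more from C5 than an even split would give. It reasoned that the elongated N7-C9 bond would keep C9 away from H5, so that the forming bond should stay the longer of the two. The forecaster judged both hydrogen distances to be intermediate and concluded that the transition state would be central.

B: Then let us turn to the calculation.

Bond orders (Wiberg, IAO basis) and IAO charges are ours, at B3LYP-D3(BJ)/def2-SVP on the geometries of the RGD1 data set. The saddle point and the energies are that set's own: electronic energies at B3LYP-D3/TZVP in the gas phase, each side as the set optimised it, each molecule on its own. The set assigned the saddle point to this reaction with a trained classifier, and it reports no path followed from it at a DFT level.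

A: Geometry comes before energy. For the forming bond the saddle point has a C9-H5 distance of 1.28 Å at the transition state. On that distance, the forecast of 1.50 Å for C9-H5 was 0.22 Å too long.

B: What about the bond that breaks to hydrogen?

A: The optimised structure has a C5-H5 distance of 1.53 Å. The forecast of 1.40 Å for C5-H5 was 0.13 Å too short, which counts as a hit.

B: Set the two side by side.

A: C9-H5 at the transition state, 1.28 Å, is shorter than C5-H5, 1.53 Å. The forecast that the forming bond would stay the longer of the two does not hold. The third side of the ring shows an N7-C9 distance of 1.75 Å at the transition state.

B: What do the bond orders say?

A: The bond order of C5-H5 at the transition state, 0.31, is smaller than that of N7-C9, 0.56. The forming bond has a bond order of 0.52 for C9-H5 at the transition state, and the calculation assigns a bond order of 1.24 for C5-N7.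

B: How far has each bond come?

A: As shares: C9-H5 has made 58% of its change in bond order, C5-H5 has made 68% of its change in bond order, and N7-C9 has made 51% of its change in bond order. Over all of them, the three forming and breaking bonds have made 59% of their change in bond order on average.

B: Where does that place the saddle point?

A: As to its position, the blind forecast that the transition state would be central holds: the transition state is central.

B: Now the energies. What separates the two sides?

A: The calculation gives a 30.2 kcal/mol reaction energy. For the way back there is a reverse barrier of 69.1 kcal/mol above the separate products.

B: And how high is the forward climb?

A: The computed value is a barrier above the reactant that comes to 99.3 kcal/mol. Concerning this height, the blind forecast of 82.0 kcal/mol for the barrier was 17.3 kcal/mol too low.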